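Which bonds have to be made and broken, atom by atom, in `FC(F)(F)[C:1]1=[C:4](c2ccco2)[C:2](=[O:9])[C:7](=[O:10])[O:5]1>>[O+:10]#[C-:7].FC(F)(F)[C:1](=[O:5])[C:4](c1ccco1)=[C:2]=[O:9]`?

The step drawn here, read from left to right, is a loss of carbon monoxide from a furan-2,3-dione to an alpha-oxoketene.

Two bonds break: O5-C7 and C7-C2. Both of them end at C7, the carbon that carries O10. No two atoms that stand apart in the reactant become bonded in the products, so what has to be made is extra bond order between atoms that are already linked.

What does the reactant hold at these atoms? It has one five-membered ring of C1, C4, C2, C7 and O5, with a double bond between C1 and C4. O5 is the ring oxygen and links C1 to C7. C2 bears O9 and C7 bears O10, each as a carbonyl oxygen, and the bond C7-C2 joins these two carbonyl carbons. C1 bears the trifluoromethyl group. C4 bears a furan ring, joined through the ring carbon next to the furan oxygen. Both groups stay on their carbons, and the furan ring is drawn alike on both sides.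

What do C7 and O10 become? They make up the small product, `[C-:7]#[O+:10]`, where C7-O10, a double bond in the reactant, is drawn as a triple bond, with a formal negative charge on C7 and a formal positive charge on O10.

What is left of the ring? An open chain, `[O:9]=[C:2]=[C:4]([C:1](=[O:5])C(F)(F)F)c1ccco1`. O5-C1 rises to a double bond, C4-C1 drops to a single bond and C2-C4 rises to a double bond. C1 is now a carbonyl carbon, and C2 bears two double bonds, one to C4 and one to O9.

Gas phase, electronic energies, barriers from the reactant at its lowest located minimum; the geometries come from B3LYP-D3(BJ)/def2-SVP. -1.2 kcal/mol: by so much this step's barrier moves from M06-2X/def2-TZVP, 29.6 kcal/mol, to ωB97M-V/def2-TZVP, 28.4 kcal/mol. Its class, 219 steps computed alike, has a median of -1.0 kcal/mol for that change, with eight of ten from -1.5 kcal/mol to -0.4 kcal/mol: this step lies inside that span. What to allow for on a next step of this class computed alike: 0.6 kcal/mol around the barrier at M06-2X/def2-TZVP with the class's median added, as in eight of ten or more of these steps. For this step the sum is 28.6 kcal/mol and the barrier at ωB97M-V/def2-TZVP 28.4 kcal/mol: 0.2 kcal/mol apart, within the allowance.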